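Notes on one step, forecast ahead of numbers. The forecaster could see the structures, the bonds that change, the level, the medium and what was being asked. It could see no number from the calculation: no energy, no length, no charge, no orbital.

The step as drawn: `CC[CH:4]=[N+:1]=[N-:3].CCS[CH:6]=[CH2:9]>>CCS[C@@H:6]1[C@@H:4](CC)[N:1]=[N:3][CH2:9]1`.

As drawn, from left to right, this step is a 1,3-dipolar cycloaddition of a diazo compound to an alkene.

Partner A is `CC[CH:4]=[N+:1]=[N-:3]`, which bears N1, N3 and C4, and partner B is `[CH2:9]=[CH:6]SCC`, which bears C6 and C9.

Reading the drawing: partner A is a chain of C4, N1 and N3, with an ethyl group on C4 and N3 at the open end. Partner B has an ethylthio group on C6, and C9 is the bare methylene end of its double bond. Two bonds form, C4-C6 and N3-C9. The product is a five-membered ring of C4, N1, N3, C9 and C6, with a double bond between the two nitrogens. C4-N1 drops to a single bond, and so does C6-C9.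

The forecaster pictured partner A as a nucleophilic dipole, with C4 as its donor end and N3 as its acceptor end. It reasoned that sulfur would feed a lone pair into the double bond and make C9 electron-rich while leaving C6 electrophilic. It concluded that C4 should pair with C6 as the leading interaction. The forecaster expected C4-C6 to be the shorter forming bond at the transition state, and it expected N3-C9 to stay the longer one. It judged a nucleophilic dipole and an electron-rich alkene a poor match, and it reasoned that this should push the barrier up. The forecaster assumed that counting from a weakly bound complex would add to the barrier as well. It reasoned that the step would release energy and that both forming bonds would still be far from their final lengths; it concluded that the transition state should be central.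

Now the calculation, and a note to self on conventions: unless the sentence names something else, read every energy as electronic energy at ωB97M-V/def2-TZVP on geometries from B3LYP-D3(BJ)/def2-SVP in the gas phase and every barrier as measured from the complex of the two partners.

The height of the pass comes out as a 16.5 kcal/mol barrier at ωB97M-V/def2-TZVP//B3LYP-D3(BJ)/def2-SVP in the gas phase, in electronic energy, above the complex of the two partners.

The blind forecast of 18.0 kcal/mol for the barrier in electronic energy above the complex of the two partners at ωB97M-V/def2-TZVP//B3LYP-D3(BJ)/def2-SVP in the gas phase lies 1.5 kcal/mol over the calculated value and counts as a hit.

The step as a whole comes with a -36.6 kcal/mol reaction energy at ωB97M-V/def2-TZVP//B3LYP-D3(BJ)/def2-SVP in the gas phase, in electronic energy, between the minima at the two ends of the path. As for its profile, the path runs in one stage.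

Next, the geometry of the pass, where the reacting atoms form a ring of five atoms. The optimised structure has C4-C6 measuring 2.23 Å at the transition state.

The forecast of 2.20 Å for C4-C6 is 0.03 Å shorter than the calculated value and counts as a hit.

The other new bond comes in with N3-C9 measuring 2.27 Å.

The forecast of 2.50 Å for N3-C9 is 0.23 Å longer than the calculated value.

For reference, the finished ring has C4-C6 measuring 1.54 Å at the product end of the path and N3-C9 measuring 1.49 Å.

Orbitals next. Partner A brings the HOMO of partner A at -5.7 eV at B3LYP-D3(BJ)/def2-SVP and the LUMO of partner A at -1.2 eV at B3LYP-D3(BJ)/def2-SVP. Partner B brings the HOMO of partner B at -5.8 eV at B3LYP-D3(BJ)/def2-SVP and the LUMO of partner B at 0.1 eV at B3LYP-D3(BJ)/def2-SVP. The gap from the HOMO of partner B to the LUMO of partner A at B3LYP-D3(BJ)/def2-SVP, 4.6 eV, is smaller than the gap from the HOMO of partner A to the LUMO of partner B at B3LYP-D3(BJ)/def2-SVP, 5.8 eV.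

Then the electrons, with one definition to fix: by bond order is meant the Wiberg bond order in the IAO basis, by charge the IAO charge, at B3LYP-D3(BJ)/def2-SVP. Which way does charge go at the pass? Partner A has given up 0.12 e of charge at the transition state, and partner B has taken up 0.12 e of charge at the transition state. Atom by atom, C4 runs from a charge of -0.24 e on C4 at the reactant end of the path to a charge of -0.11 e on C4 at the transition state. At N3 the path runs from a charge of -0.18 e on N3 at the reactant end of the path to a charge of -0.10 e on N3 at the transition state. On the other partner, C6 goes from a charge of -0.24 e on C6 at the reactant end of the path to a charge of -0.26 e on C6 at the transition state, and C9 goes from a charge of -0.31 e on C9 at the reactant end of the path to a charge of -0.31 e on C9 at the transition state.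

Last question: how far have the bonds come at the pass? The new bonds stand at C4-C6 with a bond order of 0.35 and N3-C9 with a bond order of 0.32. Among the bonds already present there, the structure has C4-N1 with a bond order of 1.28, C6-C9 with a bond order of 1.59 and N1-N3 with a bond order of 2.27. C4-C6 has made 36% of its change in bond order, and N3-C9 has made 32% of its change in bond order. The two forming bonds have made 34% of their change in bond order on average, with a synchronicity of 0.94 at the transition state.

The blind forecast that the transition state would be central does not hold: the transition state is early.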